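The tert-butyl member: `CC(C)(C)[N+:4]([B-:5](Cl)(Cl)[CH2:1][CH:9]=[CH2:8])=[CH2:2]>>CC(C)(C)[N:4]([B:5](Cl)Cl)[CH2:2][CH2:8][CH:9]=[CH2:1]`. The dimethoxymethyl member: `COC(OC)[N+:4]([B-:5](Cl)(Cl)[CH2:1][CH:9]=[CH2:8])=[CH2:2]>>COC(OC)[N:4]([B:5](Cl)Cl)[CH2:2][CH2:8][CH:9]=[CH2:1]`.

Taken from left to right as drawn, each of the two reactions is a transfer of the allyl group from boron to the imine carbon within the adduct of an allylborane with an imine, over a ring of six, giving an aminoborane.

Same in both: the left-hand side is a single molecule with a formal plus charge on N4 and a formal minus charge on B5, and those two atoms are bonded. B5 holds two chlorines and an allyl group attached through C1, the chain running C1, C9, C8, with the double bond between C9 and C8. N4 is double-bonded to C2, a methylene end. The right-hand side is a single molecule with no formal charges: B5 has lost the allyl group, and N4 now carries a four-carbon chain through C2, running C2, C8, C9, C1 and ending in a double bond between C9 and C1.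

Bond by bond, for both reactions: C8-C2 is the new bond, and C1-B5 is lost. C9-C1 rises to a double bond, C8-C9 drops to a single bond, and N4-C2 drops to a single bond.

The one group that changes is the one on N4: a carbon with three methyl groups in the tert-butyl member, a carbon with one hydrogen and two methoxy groups in the dimethoxymethyl member. On both sides it sits directly on N4, an atom whose bonds change.

The four numbers rest on the structures optimised at B3LYP-D3(BJ)/def2-SVP; the reaction energies compared are electronic ones, for the gas phase; one definition serves both members: right-hand side less left-hand side, taken between the reactant and the product, each at its lowest located minimum; two reaction energies within 1.0 kcal/mol of each other are too close to call; otherwise the more negative one is named as the lower.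

At B3LYP-D3(BJ)/def2-SVP the tert-butyl member shows a reaction energy of -19.5 kcal/mol, the dimethoxymethyl member one of -22.9 kcal/mol; the two differ by 3.4 kcal/mol, with the dimethoxymethyl member the lower.

The tert-butyl member has a reaction energy of -17.7 kcal/mol at B3LYP-D3(BJ)/def2-TZVP, the dimethoxymethyl member one of -22.4 kcal/mol; the dimethoxymethyl member's reaction energy is the lower of the two, by 4.7 kcal/mol.

On paper, the dimethoxymethyl member's reaction forwards and the tert-butyl member's backwards add up to an exchange, whose energy is the dimethoxymethyl member's reaction energy less the tert-butyl member's.

As the level changes, the tert-butyl member's reaction energy shifts by +1.8 kcal/mol, the dimethoxymethyl member's by +0.5 kcal/mol: the difference goes from -3.4 kcal/mol to -4.7 kcal/mol, a change of 1.3 kcal/mol.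

The count for this class covers 182 pairs built from 134 reactions: signs aside, the median is 0.9 kcal/mol for a reaction energy's shift and 0.4 kcal/mol for a difference's change, and 0.8 kcal/mol bounds the change in eight pairs out of ten; ranking is possible at B3LYP-D3(BJ)/def2-SVP for 102 pairs: at B3LYP-D3(BJ)/def2-TZVP the ranking comes out the same in 90, opposite in none, too close to call in 12; this pair was itself counted for the class.

Given a further pair from this class, the difference at B3LYP-D3(BJ)/def2-TZVP can be put equal to the one at B3LYP-D3(BJ)/def2-SVP, a rule that is off by 0.8 kcal/mol or less eight times out of ten; of the 102 ranked pairs the ranking survives in 90; a difference changes by 0.4 kcal/mol in the median, a reaction energy on its own shifts by 0.9 kcal/mol: at least twice as much; the 0.8 kcal/mol reflects how the differences scatter, not how accurate either level is.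

This pair's own difference changes by 1.3 kcal/mol between the two settings, outside the rule's 0.8 kcal/mol; the ranking is the same both times: the dimethoxymethyl member lies lower at B3LYP-D3(BJ)/def2-SVP and at B3LYP-D3(BJ)/def2-TZVP.

How often such an estimate holds was counted on some computed cases of the class; for further cases it may hold less often.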